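The question is which bonds change in `Cl[C:6]#[N+:2][O-:9].O=C1C=C(Cl)C(=O)[CH:1]=[CH:4]1>>O=C1C=C(Cl)C(=O)[C@H:1]2[O:9][N:2]=[C:6](Cl)[C@@H:4]12` and how high the barrier of this step is.

Two bonds must form, C6-C4 and O9-C1, and no bond breaks as drawn. C6-N2 drops from a triple to a double bond, and C4-C1 drops to a single bond.

One reactant is a nitrile oxide: C6 bears the chlorine and is triple-bonded to N2, and N2 is bonded to O9, with a formal positive charge on N2 and a formal negative charge on O9. The other reactant is a chlorinated quinone, a six-membered carbon ring with two carbonyl groups opposite each other. Its ring holds two carbon-carbon double bonds: one carries the chlorine, and the other is C1-C4, with one hydrogen on C1 and one on C4. Each of C1 and C4 is joined to a carbonyl carbon. The carbonyl carbon beside C1 is bonded to the chlorine-bearing carbon, and the one beside C4 is bonded to a ring carbon that bears hydrogen. So the two ends of C1-C4 are different, and the reaction as drawn joins O9 to C1 and C6 to C4.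

The double bond that bears the chlorine stands unchanged in the product, as do both carbonyl groups. In the product a new ring closes through C1, O9, N2, C6 and C4, and it shares C1-C4 with the carbon ring. C6 keeps its chlorine, O9 stands between N2 and C1, and both formal charges are gone. C1 and C4 each keep one hydrogen and are drawn as stereocentres.

At the transition state C6, N2, O9, C1 and C4 form a ring of five atoms.

No structure was relaxed in a solvent: each number there rests on single points at the gas-phase geometries and is set against the gas phase; energies are electronic, at B3LYP-D3(BJ)/def2-SVP, the barrier counted from the complex of the two partners; 0.5 kcal/mol or less counts as about the same. For this step the calculation gives a barrier of 8.9 kcal/mol in the gas phase. For acetonitrile, the conductor-like model raises the barrier by 0.4 kcal/mol; SMD raises it by 0.3 kcal/mol: both count as about the same as in the gas phase. For toluene, the conductor-like model raises the barrier by 0.2 kcal/mol; SMD raises it by 0.4 kcal/mol: both count as about the same as in the gas phase. Acetonitrile and toluene leave the barrier about where the other does, 0.2 kcal/mol apart, both in the conductor-like model. Charges are IAO charges.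

The labelled atoms are C6, N2 and O9 of the nitrile oxide and C1 and C4 of the quinone ring, and at them C6-C4 and O9-C1 form, C6-N2 drops to a double bond and C4-C1 drops to a single bond. At the transition state the labelled atoms bear 0.21 e less charge, signs aside, than at the reactant end of the path. In every 100 steps computed alike whose labelled atoms bear over 0.10 e less charge, signs aside, at the transition state, acetonitrile in the conductor-like model lowers the barrier in 30, raises it in 35 and leaves it about the same in 35: this step belongs to the 35 with about the same barrier; in SMD acetonitrile leaves this step's barrier about the same.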